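`CC(C)/[CH:8]=[S+:3]/[O-:7].C1CC1[CH:5]=[CH2:1]>>CC(C)[C@@H:8]1[S:3][O:7][CH2:1][C@H:5]1C1CC1`

`CC(C)/[CH:8]=[S+:3]/[O-:7].Fc1cccc([CH:5]=[CH2:1])c1>>CC(C)[C@@H:8]1[S:3][O:7][CH2:1][C@H:5]1c1cccc(F)c1`

The pair shown is made of two reactions of a single class: from left to right as drawn, a 1,3-dipolar cycloaddition of a sulfine (a thiocarbonyl oxide) to an alkene each time.

Both reactions share one sulfine on the left-hand side: C8 carries an isopropyl group and a hydrogen and is double-bonded to S3, which bears a formal positive charge and is singly bonded to O7, which bears a formal negative charge. The second left-hand molecule is in each case a monosubstituted alkene, in which a terminal methylene carbon, C1, is double-bonded to C5, and C5 carries a hydrogen and the group that varies. The right-hand side of each reaction is one neutral molecule, a five-membered ring that runs through C8, S3, O7, C1 and C5 and has no formal charges. Two bonds form, C8-C5 and O7-C1, and neither is present on the left-hand side. The double bonds C8-S3 and C5-C1 are gone: each drops to a single bond. The one group changed is the substituent on C5. In the cyclopropyl member it is a three-membered carbon ring, joined through one of its carbons. In the 3-fluorophenyl member it is a benzene ring, joined through one of its carbons, with fluorine at the meta position to that carbon. On both sides the group sits directly on C5, an atom whose bonds change: an alkene carbon on the left-hand side, a ring carbon bonded to C8 and C1 on the right-hand side. The fluorine stands further off, on the benzene ring.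

The structures of reactants and products were optimised once, at B3LYP-D3(BJ)/def2-SVP, and their harmonic frequencies come from that level too; lower means more negative or less positive, and a lower member is named only where the two differ by more than 1.0 kcal/mol; neither the level nor the medium changes: each number is a reaction energy at B3LYP-D3(BJ)/def2-SVP in the gas phase; for both members the reaction energy is taken between the separate, relaxed molecules of the two sides, right-hand side less left-hand side; the conditions behind a free energy are an ideal gas at 1 atm for each molecule, and 298.15 K; both reactions join two molecules into one; the entropy lost with the free motion of two molecules enters only the free energy, with a plus sign.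

Taken in electronic energy, the reaction energy is -43.5 kcal/mol in the cyclopropyl member's case and -42.3 kcal/mol in the 3-fluorophenyl member's; the difference comes to 1.2 kcal/mol, and the lower value belongs to the cyclopropyl member.

In free energy the reaction energy of the cyclopropyl member is -25.4 kcal/mol and that of the 3-fluorophenyl member -23.4 kcal/mol; the two differ by 2.0 kcal/mol, with the cyclopropyl member the lower.

Run the 3-fluorophenyl member's reaction forwards and the cyclopropyl member's backwards, on paper: the energy of that exchange is the 3-fluorophenyl member's reaction energy less the cyclopropyl member's.

As the kind of energy changes, the cyclopropyl member's reaction energy shifts by +18.1 kcal/mol, the 3-fluorophenyl member's by +18.9 kcal/mol; the difference reads +1.2 kcal/mol in electronic energy and +2.0 kcal/mol in free energy and so changes by 0.8 kcal/mol.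

In this class, where 480 pairs of 376 reactions are counted, 0.5 kcal/mol is the median size of a difference's change, 18.6 kcal/mol that of a reaction energy's shift; in eight pairs out of ten the change is 1.0 kcal/mol or less; for the 374 pairs that can be ranked in electronic energy, the ranking in free energy is the same in 337, reversed in none and too close to call in 37; this pair was itself counted.

Looking ahead to the next pair of this class, estimate the difference in free energy by the one in electronic energy; eight times out of ten the two lie within 1.0 kcal/mol; the ranking is kept in 337 of 374 ranked pairs; one reaction energy alone shifts by 18.6 kcal/mol in the median, at least double the 0.5 kcal/mol of a difference; agreement between the two settings is counted; the accuracy of the harmonic treatment is a separate matter.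

Held against that rule, this pair's difference changes by 0.8 kcal/mol, within the rule's 1.0 kcal/mol; the ranking is the same both times: the cyclopropyl member lies lower in electronic energy and in free energy.

How often such an estimate holds was counted on some computed cases of the class; for further cases it may hold less often.

A basis as small as def2-SVP describes oxidised sulfur poorly. On the same geometries the more reliable ωB97M-V/def2-TZVP gives electronic reaction energies of -35.2 kcal/mol for the cyclopropyl member and -33.6 kcal/mol for the 3-fluorophenyl member.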